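How far along its path does the saddle point lie when this beta-lactone gives up carbon dioxide, and does this step go with its class?

Let us start at the reactant end of the path, where every bond is still as drawn, and take the whole step in one view: `CC[C@@:7]1(c2ccncc2)[CH2:5][C:1](=O)[O:6]1>>CC[C:7](c1ccncc1)=[CH2:5].O=[C:1]=[O:6]`. As drawn, from left to right, this step is a loss of carbon dioxide from a beta-lactone ([2+2] cycloreversion to an alkene).

Look at the reactant on its own, `CC[C@@:7]1(c2ccncc2)[CH2:5][C:1](=O)[O:6]1`. It holds a four-membered lactone ring. Walk round that ring and you meet C7, then the methylene carbon C5, then the carbonyl carbon C1, then the ring oxygen O6, which is bonded back to C7. Keep your eye on these labelled atoms throughout.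

Now ask what each of them carries. C1 bears a carbonyl oxygen outside the ring, an atom with no label. C5 bears two hydrogens beside its two ring neighbours. O6 bears nothing beyond C1 and C7. C7 has no hydrogen at all: its four neighbours are C5, O6, the methylene carbon of an ethyl group and a carbon of a pyridine ring. That pyridine ring is joined through the carbon para to its nitrogen. As drawn, C7 is a stereocentre.

Next, the bonds. Two bonds of the ring break: C5-C1 breaks and C7-O6 breaks. These two share no atom. The other two ring bonds stay in place and each one changes its order: C5-C7 rises to a double bond, and O6-C1 rises to a double bond. No pair of atoms that stood apart in the reactant ends up bonded.

That gives two molecules at the product end. One is the alkene `[CH2:5]=[C:7](CC)c1ccncc1`, in which C7 bears the ethyl group and the pyridine ring, and C5 is a methylene end. The other is `O=[C:1]=[O:6]`, in which C1 stands between O6 and the carbonyl oxygen it already carried, double-bonded to each. The ethyl group and the pyridine ring carry no labels, and none of their bonds stands among those that change. The alkene has no stereocentre.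

A bond's progress is the share made of its change in Wiberg bond order from end to end of the path; the energies, electronic, in the gas phase, at B3LYP-D3(BJ)/def2-SVP, count from the minimum at the reactant end of the path. 33.6 kcal/mol is the barrier, -13.9 kcal/mol the reaction energy. At the saddle point C5-C1 measures 1.74 Å (bond order 0.61) and C7-O6 measures 2.21 Å (bond order 0.16). The 142 steps of its class, computed alike, have a median of 59% for how far the two breaking bonds have come at the saddle point, and eight of ten lie between 57% and 60%; here it is 59% on the mean: this step lies at that median. Of these steps the half with a reaction energy of -14.7 kcal/mol or under has its saddle points at a median of 59%, the other half at 59%: within a point of each other: in this class the two halves do not part; this step is of the less downhill half. Its class beside two others computed alike, in the order of their median reaction energies; each gives that median and the median of how far the bonds have come at the saddle points: a 1,3-dipolar cycloaddition of a nitrile sulfide to an alkyne, 205 steps: -75.4 kcal/mol, 18%; this step's class, 142 steps: -14.7 kcal/mol, 59%; a 1,3-dipolar cycloaddition of nitrous oxide to an alkene, 71 steps: +0.9 kcal/mol, 42%. Over the steps of this step's class the bond in C5-C1's place is the further along at the saddle point in 0 of every 100, the one in C7-O6's place in 98; in 2 the two are level or no call can be made; in this step C7-O6 is the further along. On a next step of this step's class allow for 2 points to either side of the class's median: eight of ten or more of its steps lie within that. At the more reliable ωB97M-V/def2-TZVP the median reaction energy for the 1,3-dipolar cycloaddition of nitrous oxide to an alkene would be about -5 kcal/mol in place of +0.9 kcal/mol, so over half of the steps counted for it are downhill, not uphill.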